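`C[BH-:9](C)[N+:5](C(F)F)=[C:8](C)C>>C[B:9](C)[N:5](C(F)F)[CH:8](C)C`

`COC(=O)C[N+:5]([BH-:9](C)C)=[C:8](C)C>>COC(=O)C[N:5]([B:9](C)C)[CH:8](C)C`

The pair shown is made of two reactions of a single class: each time, from left to right as drawn, a hydride shift from boron to carbon in the Lewis adduct of a borane and an imine.

One group separates the two structures: on N5 the difluoromethyl member carries a difluoromethyl group, and the (methoxycarbonyl)methyl member carries a (methoxycarbonyl)methyl group. The left-hand side of each reaction is a single molecule, with a formal positive charge on N5 and a formal negative charge on B9. There, N5 is double-bonded to C8, which holds two methyl groups, and singly bonded to B9, which holds two methyl groups and H9. The right-hand side is again a single molecule, and it has no formal charges. In both members the right-hand side has the H9-C8 bond, which the left-hand side lacks, and B9-H9 is gone. C8-N5 drops to a single bond. C8 is now the central carbon of an isopropyl group on N5, and B9 holds three groups in place of four. The changed group stands on N5 on both sides, an atom whose bonds change, and its first carbon is bonded directly to N5. In the difluoromethyl member that carbon bears the two fluorines. In the (methoxycarbonyl)methyl member that carbon is a methylene, and the ester group lies one atom further off.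

Lower means further towards the negative; at 1.0 kcal/mol or less apart, two reaction energies are too close to call; right-hand side less left-hand side, taken between the reactant and the product, each at its lowest located minimum: that is either member's reaction energy; the four reaction energies are computed at B3LYP-D3(BJ)/def2-SVP for the gas phase; the four numbers rest on the structures optimised at B3LYP-D3(BJ)/def2-SVP, on which the harmonic frequencies are computed at the same level; in the free energies the temperature is 298.15 K and each molecule is an ideal gas at 1 atm.

For the reaction energy in electronic energy the calculation returns -36.3 kcal/mol for the difluoromethyl member and -30.6 kcal/mol for the (methoxycarbonyl)methyl member; the two differ by 5.7 kcal/mol, with the difluoromethyl member the lower.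

In free energy, -34.1 kcal/mol is computed as the reaction energy of the difluoromethyl member, -29.1 kcal/mol as that of the (methoxycarbonyl)methyl member: a difference of 5.0 kcal/mol, and the difluoromethyl member lies lower.

Run the (methoxycarbonyl)methyl member's reaction forwards and the difluoromethyl member's backwards, on paper: the energy of that exchange is the (methoxycarbonyl)methyl member's reaction energy less the difluoromethyl member's.

As the kind of energy changes, the difluoromethyl member's reaction energy shifts by +2.2 kcal/mol, the (methoxycarbonyl)methyl member's by +1.5 kcal/mol; the difference was +5.7 kcal/mol and becomes +5.0 kcal/mol: a change of 0.7 kcal/mol.

Within the class (130 counted pairs from 95 reactions), 0.5 kcal/mol is the median size of a difference's change, 2.0 kcal/mol that of a reaction energy's shift; in eight pairs out of ten the change is 1.1 kcal/mol or less; for the 86 pairs that can be ranked in electronic energy, the ranking in free energy is the same in 70, reversed in none and too close to call in 16; this pair was itself counted for the class.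

If a pair is a new one of this class, the difference in electronic energy is kept as the estimate in free energy, with 1.1 kcal/mol either way covering eight cases out of ten; the ranking is kept in 70 of 86 ranked pairs; one reaction energy alone shifts by 2.0 kcal/mol in the median, at least double the 0.5 kcal/mol of a difference; agreement between the two settings is counted; the accuracy of the harmonic treatment is a separate matter.

Held against that rule, this pair's difference changes by 0.7 kcal/mol, within the rule's 1.1 kcal/mol; the ranking is the same both times: the difluoromethyl member lies lower in electronic energy and in free energy.

How often such an estimate holds was counted on some computed cases of the class; for further cases it may hold less often.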